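`[H]/[N:3]=[C:7](N)/[CH:2]=[CH:4]\N`

Four atoms, N3, C7, C2 and C4, make up the ring at the saddle point in which the bonds of this step change, and the reaction as drawn is `[H]/[N:3]=[C:7](N)/[CH:2]=[CH:4]\N>>N[C:7]1=[CH:2][C@@H:4](N)[NH:3]1`. In this step, as in every member of its class, a carbon-nitrogen bond forms, a carbon-carbon single bond becomes a double bond, a carbon-carbon double bond becomes a single bond and a carbon-nitrogen double bond becomes a single bond; the members are steps that start from one molecule, all from a public data set and recomputed here. In the steps of one class the same bonds change and the same ones share an atom; the members have at most 9 non-hydrogen atoms.

Reading this as a synthetic chemist, I see the starting material as an open chain of four heavy atoms in a row, N3, C7, C2 and C4, with an amino group on each of the two carbons C7 and C4. N3 is an imine nitrogen that carries one hydrogen and is double-bonded to C7. C7 is joined to C2 by a single bond. C2 carries one hydrogen and is double-bonded to C4, and C4 carries one hydrogen. The new bond, C4-N3, joins the two ends of the chain. C2-C4 drops to a single bond, C7-C2 rises to a double bond and C7-N3 drops to a single bond. The product is a four-membered ring with one nitrogen and one carbon-carbon double bond. In it N3 is an amine nitrogen bearing one hydrogen, and C4 is a saturated stereocentre bearing a hydrogen and an amino group.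

Both barriers count from the minimum at the reactant end of the path, at B3LYP-D3(BJ)/def2-SVP in the gas phase, with geometries and harmonic frequencies of that level; in this class one molecule passes through the saddle point. The energy that vibrations keep at absolute zero, the zero-point energy, differs between starting point and saddle point: that difference is added to the electronic barrier. For this step the calculation gives 55.6 kcal/mol in electronic energy and 54.1 kcal/mol with zero-point energy: its correction is -1.5 kcal/mol. Over 212 counted steps of the class: a median correction of -1.3 kcal/mol, -2.0 kcal/mol to -0.8 kcal/mol for four in five; this step's correction lies inside that range. To estimate a further step of this class, take 1.3 kcal/mol off its electronic barrier and expect to be within 0.7 kcal/mol, as for at least four in five counted steps. What the median correction gives here, 54.3 kcal/mol, misses the computed 54.1 kcal/mol by 0.2 kcal/mol: inside the margin.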